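Start with what sits on the reacting atoms in `COC(=O)[c:6]1c(=O)o[cH:8][cH:1][cH:7]1.CS/[CH:3]=[CH:2]/C>>COC(=O)[C@:6]12C(=O)O[C@H:8]([CH:1]=[CH:7]1)[C@@H:3](SC)[C@@H:2]2C`. In the ring, C6 carries an ester group and stands next to the lactone carbonyl, while C8 at the far end of the diene is bonded to the ring oxygen. In the alkene, C3 carries the sulfur with its methyl group, and C2 carries a plain methyl group. As drawn, from left to right, this step is a Diels-Alder reaction of a 2-pyrone with an alkene.

Two bonds form, C6-C2 and C8-C3. C2-C3 drops to a single bond. In the ring, C6-C7 and C1-C8 drop to single bonds, and C7-C1 rises to a double bond.

From the structures one would expect the two carbonyl groups on the ring and the sulfur on the alkene to bring the frontier orbitals closer, and that should put the barrier somewhat below that of an unactivated diene plus alkene. The forecaster reasoned that the delocalization of the pyrone had to be disrupted, and it thought the methyl group on C2 would add cost at the forming C6-C2 bond. Two pi bonds turning into two sigma bonds should make the reaction run downhill, but the forecaster thought the lost cyclic conjugation and the new quaternary carbon would give some of that back.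

So how high is the climb? What follows is electronic energy at ωB97M-V/def2-TZVP on geometries from B3LYP-D3(BJ)/def2-SVP in the gas phase wherever nothing else is named, with each barrier counted from the separated molecules. The saddle point stands at a 19.7 kcal/mol barrier in electronic energy above the separated molecules at ωB97M-V/def2-TZVP//B3LYP-D3(BJ)/def2-SVP in the gas phase. The blind forecast of 23.0 kcal/mol for the barrier in electronic energy above the separated molecules at ωB97M-V/def2-TZVP//B3LYP-D3(BJ)/def2-SVP in the gas phase came out 3.3 kcal/mol too high.

Now the other kinds of energy. With zero-point energy the same saddle point gives a 21.3 kcal/mol barrier in electronic energy with zero-point energy above the separated molecules at ωB97M-V/def2-TZVP//B3LYP-D3(BJ)/def2-SVP in the gas phase. Enthalpy gives a 20.5 kcal/mol barrier in enthalpy above the separated molecules at ωB97M-V/def2-TZVP//B3LYP-D3(BJ)/def2-SVP in the gas phase. The free energy comes out as a 35.9 kcal/mol barrier in free energy (harmonic, 1 atm) above the separated molecules at ωB97M-V/def2-TZVP//B3LYP-D3(BJ)/def2-SVP in the gas phase. Treating the low modes differently gives a 36.2 kcal/mol barrier in free energy (low modes after Grimme, 1 atm) above the separated molecules at ωB97M-V/def2-TZVP//B3LYP-D3(BJ)/def2-SVP in the gas phase.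

The standard state is the reference concentration assigned to each reacting species, and for dissolved molecules that reference is a fixed molarity where a gas takes a fixed pressure. On that footing the calculation has a 34.0 kcal/mol barrier in free energy (harmonic, 1 M) above the separated molecules at ωB97M-V/def2-TZVP//B3LYP-D3(BJ)/def2-SVP in the gas phase. The low-mode version of the same figure is a 34.3 kcal/mol barrier in free energy (low modes after Grimme, 1 M) above the separated molecules at ωB97M-V/def2-TZVP//B3LYP-D3(BJ)/def2-SVP in the gas phase.

Now keep the structures and change the method. On the geometries optimised at B3LYP-D3(BJ)/def2-SVP, the saddle point's and those of the minima on both sides, the barrier in electronic energy above the separated molecules in the gas phase comes to 15.2 kcal/mol at B3LYP-D3(BJ)/def2-SVP, 30.2 kcal/mol at B3LYP/6-31G(d), 20.7 kcal/mol at ωB97X-D/6-311+G(d,p), 18.8 kcal/mol at ωB97X-D/def2-SVP and 19.7 kcal/mol at ωB97M-V/def2-TZVP.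

Solvent comes last. Going from the gas phase to the SMD (solvation model based on density) continuum model of toluene at B3LYP-D3(BJ)/def2-SVP, in electronic energy, raises the barrier, counted from the separated molecules, by 1.2 kcal/mol. Next, going from the gas phase to the SMD (solvation model based on density) continuum model of acetonitrile at B3LYP-D3(BJ)/def2-SVP, in electronic energy, raises the barrier, counted from the separated molecules, by 1.1 kcal/mol.

That leaves the question of where the step leads. The path has a reaction energy of -22.1 kcal/mol in electronic energy between the minima at the two ends of the path at ωB97M-V/def2-TZVP//B3LYP-D3(BJ)/def2-SVP in the gas phase. The step also has a reaction energy of -30.4 kcal/mol in electronic energy between the separate, relaxed molecules of the two sides at ωB97M-V/def2-TZVP//B3LYP-D3(BJ)/def2-SVP in the gas phase. The blind forecast of -21.0 kcal/mol for the reaction energy in electronic energy between the separate, relaxed molecules of the two sides at ωB97M-V/def2-TZVP//B3LYP-D3(BJ)/def2-SVP in the gas phase came out 9.4 kcal/mol too high.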